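Groups on the reacting atoms, as drawn in `CCC[C@H:9]1[CH2:6][C:1](=O)[O:3]1`. C9 carries a straight propyl chain and one hydrogen, and it is the stereocentre of the molecule. C6 is a plain methylene, with two hydrogens and nothing else on it. C1 carries the carbonyl oxygen, which has no label here. O3 is the ring oxygen, with C1 on one side and C9 on the other. Going round the ring gives C9, C6, C1, O3, back to C9. That is a four-membered ring, a cyclic ester, and the propyl chain is its one carbon substituent.

The whole reaction as drawn is `CCC[C@H:9]1[CH2:6][C:1](=O)[O:3]1>>CCC[CH:9]=[O:3].O=[C:1]=[CH2:6]`.

The step drawn here, read from left to right, is a [2+2] cycloreversion of a beta-lactone to a ketene and a carbonyl compound.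

Now the bookkeeping, atom by atom. C6-C9 breaks: this is the ring's carbon-carbon bond on the side of the propyl chain. O3-C1 breaks: this is the ester single bond inside the ring. These two bonds share no atom, so they are opposite edges of the ring, and cutting both leaves two separate pieces. No bond forms between atoms that were apart in the reactant. The other two ring bonds survive and change their drawn order: C6-C1 rises to a double bond, and C9-O3 rises to a double bond.

One fragment holds C9, O3 and the propyl chain. It is `CCC[CH:9]=[O:3]`, butanal, with C9 as the aldehyde carbon, still bearing its hydrogen and the chain. The stereocentre is gone from the drawing, as C9 now has three neighbours. The other fragment holds C1, C6 and the carbonyl oxygen. It is `[CH2:6]=[C:1]=O`, ketene, with C1 doubly bonded on both sides, to C6 and to that oxygen. C6 is the methylene end and still has its two hydrogens. No hydrogen moves anywhere in the step, and the propyl chain is untouched. One molecule goes in and two come out.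

At B3LYP-D3(BJ)/def2-SVP in the gas phase: electronic energies, counted from the minimum at the reactant end of the path; a bond's progress is the share made of its change in Wiberg bond order between the path's two ends.

53.7 kcal/mol up to the saddle point, +25.9 kcal/mol from end to end of the path.

At the saddle point C6-C9 measures 2.27 Å (bond order 0.34) and O3-C1 measures 1.76 Å (bond order 0.46).

There the two breaking bonds have come 62% of their way on the mean; in its class, 143 steps computed alike, the median is 62% and eight of ten lie between 55% and 68%: this step lies inside that span.

Of these steps the half with a reaction energy of +25.4 kcal/mol or under has its saddle points at a median of 57%, the other half at 65%: in this class the bonds have come less far at the saddle points of the less uphill steps; this step is of the more uphill half.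

Beside two other classes computed alike, from the most downhill on, each with its median reaction energy and the median of how far the bonds have come at its saddle points: an addition of a singlet carbene to an alkyne (a cyclopropene forms), 45 steps: -66.8 kcal/mol, 26%; a 1,3-dipolar cycloaddition of an azimine to an alkene, 45 steps: -26.9 kcal/mol, 39%; this step's class, 143 steps: +25.4 kcal/mol, 62%.

Within 7 points of the median of this step's class: there lie eight of ten or more of its steps, and so much a next step of the class has to allow for; less far the less uphill that next step is.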